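How high is the barrier of `C#[CH:8].C[C:2](C)=[CH:7]N>>C#[C:8][CH:7](N)[CH:2](C)C`, and what does the saddle point on that path look like?

Good question, and a fair way in is through somebody who had to answer it blind. A forecaster saw the structures, the bonds that change, the level and the medium, and it saw no number of the calculation. So let us read the drawing as it could. Partner A is `C#[CH:8]`, which bears H8 and C8, and partner B is `C[C:2](C)=[CH:7]N`, which bears C2 and C7. H8 sits on C8, an end of the triple bond in partner A. In partner B, C2 carries two methyl groups and is double-bonded to C7, and C7 carries the amino group. In the drawn product the former H8 sits on C2, and C7 is joined to C8, with the triple bond intact. Two bonds form, C2-H8 and C7-C8, and one breaks, C8-H8, while C2-C7 drops to a single bond. At the transition state the reacting atoms form a ring of four atoms. What the drawing leaves open is the cost of all this, and how far each bond has moved at the top of the path.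

The forecaster reasoned that carrying a hydrogen between two carbons in a four-centre arrangement would be intrinsically costly. It reasoned that no heteroatom would be there to relay the hydrogen. It argued that the gas phase would give separated charge no support. The forecaster expected that cost to set the barrier. For the geometry, it reasoned that a hydrogen moving between carbons would sit near the midpoint. The forecaster expected C2-H8 to be somewhat stretched at the saddle point. It expected the heavier-atom bond C7-C8 to be still long. It concluded that a partly moved hydrogen and a partly made carbon-carbon bond would make the transition state central.

Now the calculation, starting with the geometry of the optimised saddle point. The hydrogen's new bond comes out with a C2-H8 distance of 1.16 Å at the transition state. The forecast of 1.45 Å for C2-H8 is 0.29 Å longer than the calculated value. For comparison, the same bond ends the path with a C2-H8 distance of 1.10 Å at the product end of the path. And the new carbon-carbon bond? Here the optimised structure has a C7-C8 distance of 2.72 Å at the transition state. The forecast of 2.15 Å for C7-C8 is 0.57 Å shorter than the calculated value. The path closes that bond to a C7-C8 distance of 1.48 Å at the product end of the path. The bond that breaks completes the set. It begins with a C8-H8 distance of 1.08 Å at the reactant end of the path and reaches a C8-H8 distance of 1.87 Å at the transition state.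

Now to the cost. One convention comes first: the level is ωB97M-V/def2-TZVP//B3LYP-D3(BJ)/def2-SVP in the gas phase and the energies are given in electronic energy, unless something else is named; a barrier is counted from the complex of the two partners. On the geometries optimised at B3LYP-D3(BJ)/def2-SVP, the saddle point's and those of the minima on both sides, the barrier in electronic energy above the complex of the two partners in the gas phase comes to 56.0 kcal/mol at B3LYP-D3(BJ)/def2-SVP, 58.5 kcal/mol at M06-2X/def2-TZVP and 55.8 kcal/mol at ωB97M-V/def2-TZVP. On the height of that climb, the blind forecast of 42.0 kcal/mol for the barrier in electronic energy above the complex of the two partners at ωB97M-V/def2-TZVP//B3LYP-D3(BJ)/def2-SVP in the gas phase lies 13.8 kcal/mol under the calculated value. To see where the energy sits, split the saddle-point structure into its two distorted partners. The electronic distortion energy of partner B at B3LYP-D3(BJ)/def2-SVP in the gas phase, 18.8 kcal/mol, is smaller than that of partner A, 94.4 kcal/mol. Between the two stands an electronic interaction energy of -62.3 kcal/mol between the two distorted partners at the transition state at B3LYP-D3(BJ)/def2-SVP in the gas phase. The frontier orbitals are the next thing to look at. Partner B offers the HOMO of partner B at -5.1 eV at B3LYP-D3(BJ)/def2-SVP, and partner A offers the LUMO of partner A at 1.0 eV at B3LYP-D3(BJ)/def2-SVP. The gap from the HOMO of partner B to the LUMO of partner A at B3LYP-D3(BJ)/def2-SVP, 6.1 eV, is smaller than the gap from the HOMO of partner A to the LUMO of partner B at B3LYP-D3(BJ)/def2-SVP, 9.2 eV. The balance of the step is a reaction energy of -20.0 kcal/mol in electronic energy between the minima at the two ends of the path at ωB97M-V/def2-TZVP//B3LYP-D3(BJ)/def2-SVP in the gas phase.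

Back to the bonds, with one more convention: by bond order is meant the Wiberg bond order in the IAO basis, by charge the IAO charge, at B3LYP-D3(BJ)/def2-SVP. Take the motion over the top. The saddle point has a single imaginary frequency of 400i cm-1. Of the stretching of the three forming and breaking bonds in the imaginary mode, C8-H8 makes up 81%. Of the stretching of the three forming and breaking bonds in the imaginary mode, C2-H8 makes up 14%, and of the stretching of the three forming and breaking bonds in the imaginary mode, C7-C8 makes up 5%.

Next come the bonds one at a time. The bond order of C7-C8 at the transition state, 0.10, is smaller than that of C2-H8, 0.69. The calculation leaves a C8-H8 bond order of 0.16 at the transition state, and the drawn double bond has a C2-C7 bond order of 1.09. Charges belong here too. C8 carries a charge of -0.19 e on C8 at the reactant end of the path, and the same atom carries a charge of -0.45 e on C8 at the transition state. For C7 the pair is a charge of -0.05 e on C7 at the reactant end of the path and a charge of 0.19 e on C7 at the transition state.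

How far has each bond come? C2-H8 has covered 74% of the way to its product bond order. C8-H8 has covered 82% of the way to its product bond order. C7-C8 has covered 9% of the way to its product bond order. The path has a single stage, and along the path C8-H8 and C2-H8 change together. Along the path C7-C8 lags behind C2-H8. And the saddle point as a whole? On average the three forming and breaking bonds stand at 55% of their change in bond order at the transition state. The blind forecast that the transition state would be central holds: the transition state is central.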